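Take the ring of six atoms in which the bonds change, and read it off the reaction: `CC(=O)OC[N+:8]([B-:4](F)(F)[CH2:1][CH:9]=[CH2:5])=[CH2:7]>>CC(=O)OC[N:8]([B:4](F)F)[CH2:7][CH2:5][CH:9]=[CH2:1]`. The step drawn here, read from left to right, is a transfer of the allyl group from boron to the imine carbon within the adduct of an allylborane with an imine, over a ring of six, giving an aminoborane. Which atoms make up that ring? Going round from boron, they are B4, C1, C9, C5, C7 and N8.

What stands on the left? One molecule, the adduct, with a formal negative charge on B4 and a formal positive charge on N8. B4 carries two fluorines and the allyl group, bound through C1, and that group's double bond runs from C9 to its terminal carbon, C5. N8 is bound to B4 and, by a double bond, to C7, a bare methylene end. N8 also carries an acetoxymethyl group, which lies outside the ring.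

What stands on the right? Again one molecule, this time with no formal charges. A chain of four carbons runs out from N8 through C7, C5 and C9 to C1, and it ends in a terminal methylene.

Which bonds differ between the two sides? C5-C7 forms, and it is the one new carbon-carbon bond. C1-B4 breaks, which parts the allyl group from boron. C9-C1 rises to a double bond. C5-C9 drops to a single bond, and N8-C7 drops to a single bond.

Throughout this class one molecule becomes another; both reaction energies are taken between the reactant and the product, each at its lowest located minimum, the reactant side's energy being taken off the product side's; everything here is at B3LYP-D3(BJ)/def2-SVP in the gas phase, the geometries and harmonic frequencies too; free energies are for ideal gases at 298.15 K, each species at 1 atm; the entropy term of a correction is minus that temperature times the change of entropy, so a loss of entropy gives it a plus sign. This step has an electronic reaction energy of -27.3 kcal/mol; in free energy it stands at -26.0 kcal/mol: a correction of +1.3 kcal/mol. The correction splits into +1.9 kcal/mol from zero-point energy and thermal enthalpy and -0.6 kcal/mol from the entropy term. For the 17,607 computed steps of whatever class in which one molecule becomes another, the largest with 26 non-hydrogen atoms, the correction has a median of +0.1 kcal/mol, and four in five lie between -1.6 kcal/mol and +3.1 kcal/mol; for a step whose class is not counted, that gives the rule by the count of molecules: the electronic reaction energy as it stands, margin 3.0 kcal/mol. The 192 steps counted for this class have their median correction at +1.5 kcal/mol, and four in five of the corrections lie between +0.5 kcal/mol and +2.6 kcal/mol; the step told here stands inside that range. To estimate the reaction energy in free energy of a further step of this class, add 1.5 kcal/mol to its electronic reaction energy and allow a margin of 1.1 kcal/mol, the greatest distance from the median inside that range; at least four in five of the counted steps lie within it; neither margin says how accurate a reaction energy is at this level: each measures the spread of the correction; the class's margin, 1.1 kcal/mol, is more than half of its median correction's 1.5 kcal/mol: the class's rule tells the sign of the correction rather than its size. On this step the rule by the count of molecules adds nothing: -27.3 kcal/mol against -26.0 kcal/mol computed, 1.3 kcal/mol apart, inside the count's margin of 3.0 kcal/mol. By the class's rule the estimate is -27.3 kcal/mol plus 1.5 kcal/mol, or -25.8 kcal/mol: a gap of 0.2 kcal/mol to the computed -26.0 kcal/mol, inside that rule's margin of 1.1 kcal/mol; the nearer estimate is the class's.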